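`Br[C:8]([CH:7]=[CH2:5])=[CH2:2].C[N:6]=[O:9]`

Reading the drawing, the bromine sits on C8, an inner carbon of the four-carbon chain of `[CH2:5]=[CH:7][C:8](=[CH2:2])Br`, and C8 is bonded directly to the methylene end C2. The other inner carbon, C7, bears one hydrogen and is bonded to the second methylene end, C5. The bromine therefore stands next to C2 and two bonds away from C5. This molecule is a bromobutadiene, with one double bond between C8 and C2, a second between C7 and C5, and a single bond between C7 and C8. The other molecule, `C[N:6]=[O:9]`, is nitrosomethane. A methyl group sits on N6, N6 is double-bonded to O9, and O9 carries no group at all.

Written out with labels, the reaction is `Br[C:8]([CH:7]=[CH2:5])=[CH2:2].C[N:6]=[O:9]>>C[N:6]1[CH2:5][CH:7]=[C:8](Br)[CH2:2][O:9]1`. The two methylene ends of the chain attach to the two atoms of the nitroso group: C5-N6 forms and C2-O9 forms, in the same step. C7-C8 rises to a double bond. C5-C7 and C8-C2 each drop to a single bond, and N6-O9 drops to a single bond as well. Every atom of both molecules ends up in the product. The reacting atoms make a ring of six atoms at the transition state, on the endo approach.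

The product, `C[N:6]1[CH2:5][CH:7]=[C:8](Br)[CH2:2][O:9]1`, is a six-membered ring containing one oxygen, one nitrogen and four carbons, with the oxygen and nitrogen bonded to each other. The methyl group stays on N6, now a ring nitrogen bonded to O9 and C5. The bromine stays on C8, now a ring carbon double-bonded to C7. C7 still bears its hydrogen. C2 and C5 are now ring methylene groups, C2 bonded to O9 and C5 bonded to N6.

A card of this reaction's class is counted over 34 reactions that we have computed ourselves, each with a path that joins its two ends; each is, as drawn, a hetero-Diels-Alder reaction of a diene with a heterodienophile; all of them are computed here along the path that takes the endo approach, form pairings other than those of a cyclopentadiene, a furan, butadiene, a 1-substituted open-chain diene or a 2-substituted open-chain diene with an aliphatic aldehyde, and have 7 to 9 non-hydrogen atoms in all. A barrier counts from the separated molecules; all energies are electronic, at ωB97M-V/def2-TZVP//B3LYP-D3(BJ)/def2-SVP in the gas phase. Eight of ten barriers of the card lie between 11.8 kcal/mol and 19.4 kcal/mol; the median is 13.6 kcal/mol. As an estimate for a member left out, the median of the others has a mean absolute error of 2.8 kcal/mol; for 59% of the members it lies within two kcal/mol. The card's estimate for this reaction, made without it, comes to 13.6 kcal/mol. Calculated, the barrier is 13.3 kcal/mol. This barrier lies inside the span in which eight of ten of the card's barriers lie. The estimate came out 0.3 kcal/mol too high, a miss smaller than the card's mean error of 2.8 kcal/mol. At the saddle point, C5-N6 measures 1.66 Å to 1.97 Å in eight of ten of the card's reactions, 1.93 Å by the card's estimate and 1.94 Å in the calculation; C2-O9 measures 2.06 Å to 2.64 Å in eight of ten of the card's reactions, 2.56 Å by the card's estimate and 2.59 Å in the calculation. By how far its bonds have changed, this is an early transition state.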